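`Fc1ccc(/[CH:8]=[S+:6]/[O-:4])cc1.C[C:2]#[C:7]Br>>C[C:2]1=[C:7](Br)[C@H:8](c2ccc(F)cc2)[S:6][O:4]1`

`CC(C)/[CH:8]=[S+:6]/[O-:4].C[C:2]#[C:7]Br>>CC(C)[C@@H:8]1[S:6][O:4][C:2](C)=[C:7]1Br`

Taken from left to right as drawn, the one reaction is a 1,3-dipolar cycloaddition of a sulfine (a thiocarbonyl oxide) to an alkyne and so is the other.

The single change between the two reactions is the group on C8: a 4-fluorophenyl ring in the 4-fluorophenyl member, an isopropyl group in the isopropyl member. On the left-hand side of each reaction stand two molecules. One is the sulfine, in which C8 carries a hydrogen atom and the varied group and is double-bonded to S6, while S6 bears O4; S6 has a formal positive charge and O4 a formal negative charge. The other is the alkyne, with a triple bond C7-C2, bromine on C7 and a methyl group on C2. On the right-hand side of each stands one molecule, a neutral ring of five atoms: C8, S6, O4, C2 and C7. Two bonds are new there, C8-C7 and O4-C2. C8-S6 drops to a single bond, C7-C2 is a double bond in the ring, and the formal charges on S6 and O4 are gone. The varied group sits directly on C8, an atom whose bonds change, on the left-hand side and on the right-hand side alike. The atom attached to C8 is a ring carbon in the 4-fluorophenyl member, with the fluorine para to it, and the central carbon in the isopropyl member.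

The same structures, those optimised at B3LYP-D3(BJ)/def2-SVP, are used at both levels; only the level changes; the reaction energies stay electronic and in the gas phase; two reaction energies within 1.0 kcal/mol of each other are too close to call; otherwise the more negative one is named as the lower; for both members the reaction energy is taken between the separate, relaxed molecules of the two sides, right-hand side less left-hand side.

The reaction energies at B3LYP-D3(BJ)/def2-SVP are -67.0 kcal/mol (the 4-fluorophenyl member) and -71.9 kcal/mol (the isopropyl member); the difference comes to 4.9 kcal/mol, and the lower value belongs to the isopropyl member.

The 4-fluorophenyl member's reaction energy at B3LYP-D3(BJ)/def2-TZVP amounts to -49.9 kcal/mol, the isopropyl member's to -53.1 kcal/mol: a difference of 3.2 kcal/mol, and the isopropyl member lies lower.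

Subtracting the 4-fluorophenyl member's reaction energy from the isopropyl member's gives the energy of a formal exchange: the isopropyl member's reaction forwards, the 4-fluorophenyl member's backwards.

The 4-fluorophenyl member's reaction energy shifts by +17.1 kcal/mol between B3LYP-D3(BJ)/def2-SVP and B3LYP-D3(BJ)/def2-TZVP; the isopropyl member's shifts by +18.8 kcal/mol; the difference was -4.9 kcal/mol and becomes -3.2 kcal/mol: a change of 1.7 kcal/mol.

The count for this class covers 566 pairs built from 461 reactions: 0.6 kcal/mol is the median size of a difference's change, 18.9 kcal/mol that of a reaction energy's shift; in eight pairs out of ten the change is 1.3 kcal/mol or less; ranking is possible at B3LYP-D3(BJ)/def2-SVP for 435 pairs: at B3LYP-D3(BJ)/def2-TZVP the ranking comes out the same in 389, opposite in none, too close to call in 46; this pair was itself counted.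

If the pair is a new one of this class, take the difference at B3LYP-D3(BJ)/def2-TZVP to be its value at B3LYP-D3(BJ)/def2-SVP: within 1.3 kcal/mol of that value eight times out of ten; of the 435 ranked pairs the ranking survives in 389; one reaction energy alone shifts by 18.9 kcal/mol in the median, at least double the 0.6 kcal/mol of a difference; the counts compare one setting with the other and give no verdict on either level.

For this pair the rule is off by 1.7 kcal/mol, a miss outside the 1.3 kcal/mol that covers eight pairs in ten; the ranking is the same both times: the isopropyl member lies lower at B3LYP-D3(BJ)/def2-SVP and at B3LYP-D3(BJ)/def2-TZVP.

How often such an estimate holds was counted on some computed cases of the class; for further cases it may hold less often.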